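Take `C[N:1]([C:3](c1ccco1)=[O:5])[Si:8](C)(C)C>>C/[N:1]=[C:3](\c1ccco1)[O:5][Si:8](C)(C)C` and name, by their labels, the bonds that have to be made and broken.

The step drawn here, read from left to right, is a 1,3-shift of a silyl group from nitrogen to oxygen.

Which bond is new on the product side? Si8-O5 forms. Which bond is gone? Si8-N1 breaks. And between the two reacting ends? N1-C3 rises to a double bond, and C3-O5 drops to a single bond.

What molecule do you have on the left? It is an amide with a silyl group on its nitrogen. N1 carries three partners: a methyl group, the silicon Si8 and the carbonyl carbon C3. Si8 bears three methyl groups, and that is its trimethylsilyl group. C3 is double-bonded to O5 and also bears a furan ring, a five-membered ring with one oxygen, attached through the ring carbon next to that oxygen.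

What do you have on the right? It is a silyl imidate. N1 has two partners, the methyl group and C3. C3 has three partners, N1, O5 and the furan ring. O5 has two partners, C3 and Si8. Neither side carries a formal charge.

The energies are electronic, in the gas phase; each reaction energy is taken between the reactant and the product, each at its lowest located minimum; the two levels differ in how the energy is computed, not in the structures: the geometries are those of B3LYP-D3(BJ)/def2-SVP.

This step's reaction energy is 2.9 kcal/mol at B3LYP-D3(BJ)/def2-SVP and 1.0 kcal/mol at B3LYP-D3(BJ)/def2-TZVP; the shift is -1.9 kcal/mol.

Within the class, over 198 counted steps, shifts run from -2.3 kcal/mol to -1.5 kcal/mol in eight cases of ten, with a median of -1.7 kcal/mol; this step is among those counted and lies inside that span.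

Given a further step of the class, the reaction energy at B3LYP-D3(BJ)/def2-TZVP is estimated as the one at B3LYP-D3(BJ)/def2-SVP less 1.7 kcal/mol, usually to within 0.6 kcal/mol (how far that span reaches from its median); that margin is on the change of level alone.

Applied to this step, the rule turns 2.9 kcal/mol into 1.2 kcal/mol (less 1.7 kcal/mol); the value computed at B3LYP-D3(BJ)/def2-TZVP is 1.0 kcal/mol; the difference, 0.2 kcal/mol, is inside the margin.

How often such an estimate holds was counted on some computed cases of the class; for further cases it may hold less often.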